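The groups on and next to the reacting atoms can be read straight off the drawing: `Cc1cn[c:7]([O:2]/[CH:1]=[N:8]/C)nc1>>Cc1cn[c:7]([N:8](C)[CH:1]=[O:2])nc1`. As drawn, from left to right, this step is a Chapman rearrangement.

On the left stands one neutral molecule, with no formal charge on any atom. C7 belongs to a six-membered ring with two nitrogens, a pyrimidine, and it sits between those two ring nitrogens. The ring carbon opposite C7 carries a methyl group, and the other two ring carbons carry one hydrogen each. The one substituent on C7 outside the ring is O2, an oxygen that links C7 to C1. C1 bears one hydrogen and a double bond to N8. N8 carries a methyl group and no hydrogen. That makes the side chain an imidate, and the atoms to watch form a chain of four: C7, O2, C1, N8.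

The right side holds the same atoms, so this is an isomerisation: no atom is gained or lost. Four bonds change, all of them inside that chain. C7-N8 forms, joining the two ends of the chain. C7-O2 breaks. O2-C1 rises to a double bond. C1-N8 drops to a single bond. The ring, both methyl groups and the hydrogen on C1 appear unchanged on both sides.

What is new in the product, `Cc1cn[c:7]([N:8](C)[CH:1]=[O:2])nc1`, is the link from the ring to nitrogen: C7 now bears N8 where it bore O2. O2 is a carbonyl oxygen, bound to C1 alone. C1 bears O2, its hydrogen and N8, a formyl group. N8 bears three carbons, C7, C1 and its methyl group, and the molecule is a formamide with the ring on its nitrogen.

Counted from the reactant at its lowest located minimum; in this class one molecule passes through the saddle point; all at B3LYP-D3(BJ)/def2-SVP, geometries and harmonic frequencies too, as an ideal gas at 298.15 K and 1 atm. The Gibbs free energy of activation is the electronic barrier plus the changes in zero-point energy and thermal enthalpy, plus the entropy term, which is minus the temperature times the change in entropy. 35.3 kcal/mol in electronic energy, 34.9 kcal/mol in free energy: a correction of -0.4 kcal/mol. In the 127 reactions counted for this class the median correction is -1.0 kcal/mol, four in five from -1.7 kcal/mol to -0.5 kcal/mol; here it lies over that range. What to try on a further reaction of the class: take off 1.0 kcal/mol, allow a margin of 0.7 kcal/mol; at least four cases in five stayed inside that. 35.3 kcal/mol less 1.0 kcal/mol leaves 34.3 kcal/mol; computed: 34.9 kcal/mol; the gap, 0.6 kcal/mol, lies inside the margin; the margin is the longer of that range's two sides from the median, so a reaction beyond the end nearer the median can still lie inside it.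

How often such an estimate holds was counted on some computed cases of the class; for further cases it may hold less often.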